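Which way round does the diazo compound `CC=[N+]=[N-]` add to the alkyne `C#CCc1c(F)c(F)c(F)c(F)c1F`, and how high is the barrier on each of the two paths?

In the labelled form `C[CH:2]=[N+:6]=[N-:3]` a methyl group and one hydrogen sit on C2, the carbon end of the diazo unit. C2 is joined to the middle nitrogen N6, and N6 is joined to the terminal nitrogen N3, which carries no substituent. In `Fc1c(F)c(F)c(C[C:7]#[CH:4])c(F)c1F` the triple bond runs between C4 and C7. C4 bears one hydrogen. C7 is the substituted carbon of the alkyne: it bears the pentafluorobenzyl group, whose methylene carbon stands between C7 and the ring with its five fluorine atoms.

Each end of the diazo unit must bond to one end of the alkyne, and there are two ways to pair them. One path, the substituted carbon at nitrogen path, is drawn as `C[CH:2]=[N+:6]=[N-:3].Fc1c(F)c(F)c(C[C:7]#[CH:4])c(F)c1F>>C[C@@H:2]1[N:6]=[N:3][C:7](Cc2c(F)c(F)c(F)c(F)c2F)=[CH:4]1`: C2-C4 and N3-C7 form. The other, the substituted carbon at carbon path, is drawn as `C[CH:2]=[N+:6]=[N-:3].Fc1c(F)c(F)c(C[C:7]#[CH:4])c(F)c1F>>C[C@H:2]1[N:6]=[N:3][CH:4]=[C:7]1Cc1c(F)c(F)c(F)c(F)c1F`: C2-C7 and N3-C4 form. Each path closes a ring of five atoms. In both drawn products C2-N6 drops to a single bond, and the triple bond between C4 and C7 becomes a double bond. In one product the pentafluorobenzyl group stands on a ring carbon bonded to N3, and C2 is bonded to the unsubstituted C4. In the other product C2 and C7 are neighbours, with the methyl and pentafluorobenzyl groups on adjacent ring atoms.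

The blind forecaster reasoned that C2 would be the nucleophilic end of the diazo compound. It reasoned that the methyl group would add to that donor character. The forecaster judged that the substituent on C7 would push density toward itself and leave C4 as the better acceptor site. The forecaster argued that forming C2-C4 would give the more stabilizing interaction and would also keep the methyl group away from the pentafluorobenzyl group. The other path should bring these two groups onto adjacent ring carbons. The forecaster expected that the path forming C2-C4 and N3-C7 would lie below the path forming C2-C7 and N3-C4. That preference should be clear yet moderate with only a weakly activating substituent on the alkyne.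

Unless something else is named, an energy here is an electronic energy at ωB97M-V/def2-TZVP on geometries from B3LYP-D3(BJ)/def2-SVP in the gas phase and a barrier is counted from the separated molecules. On the ordering of the two paths, the blind forecast that the substituted carbon at nitrogen path would have the lower barrier holds: the barrier in electronic energy above the separated molecules at ωB97M-V/def2-TZVP//B3LYP-D3(BJ)/def2-SVP in the gas phase on the substituted carbon at nitrogen path, 12.7 kcal/mol, is lower than that on the substituted carbon at carbon path, 14.2 kcal/mol. The blind forecast of 2.5 kcal/mol for the gap by which the substituted carbon at nitrogen path would lie below the other, both barriers taken in electronic energy above the separated molecules at ωB97M-V/def2-TZVP//B3LYP-D3(BJ)/def2-SVP in the gas phase, came out 1.0 kcal/mol too large, which counts as a hit.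

Next come the transition states, one path at a time. In each of them the reacting atoms form a ring of five atoms. Bond orders are Wiberg bond orders in the IAO basis, at B3LYP-D3(BJ)/def2-SVP. C2-C4 has covered 29% of the way to its product bond order at the transition state of the substituted carbon at nitrogen path, and N3-C7 has covered 20% of the way to its product bond order. Turning to the other path, C2-C7 has covered 28% of the way to its product bond order at the transition state of the substituted carbon at carbon path, and N3-C4 has covered 23% of the way to its product bond order. As for the position on the path, the transition state is early in both paths.

With both transition states described, the verdict can be stated. The substituted carbon at nitrogen path is favoured over the substituted carbon at carbon path, of the paths computed, and the barrier in electronic energy above the separated molecules at ωB97M-V/def2-TZVP//B3LYP-D3(BJ)/def2-SVP in the gas phase of the substituted carbon at carbon path lies 1.5 kcal/mol above that of the substituted carbon at nitrogen path.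

What sets the two transition states apart? Start with the progress of the forming bonds: the mean share of their change in bond order that the two forming bonds have made at the transition state of the substituted carbon at nitrogen path, 24%, and that at the transition state of the substituted carbon at carbon path, 26%, are about the same. The balance between the two forming bonds is the next question: the synchronicity at the transition state of the substituted carbon at carbon path, 0.89, is larger than that at the transition state of the substituted carbon at nitrogen path, 0.82.

The products are `C[C@H]1C=C(Cc2c(F)c(F)c(F)c(F)c2F)N=N1` and `C[C@H]1N=NC=C1Cc1c(F)c(F)c(F)c(F)c1F`, and the reaction energy in electronic energy between the separate, relaxed molecules of the two sides at ωB97M-V/def2-TZVP//B3LYP-D3(BJ)/def2-SVP in the gas phase on the substituted carbon at nitrogen path, -61.0 kcal/mol, is lower than that on the substituted carbon at carbon path, -59.9 kcal/mol. Finally, the barrier in electronic energy above the separated molecules at B3LYP-D3(BJ)/def2-SVP in the gas phase on the substituted carbon at nitrogen path, 9.6 kcal/mol, is lower than that on the substituted carbon at carbon path, 11.1 kcal/mol.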